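How far off was a forecast made from the structures alone for this ring closure, and in which direction?

Let us begin with what the forecaster could see and what it could not. The forecaster saw the structures, the bonds that change, the level and the medium, but no number of the calculation. You can look at the same drawing: `C/[N:8]=[CH:7]\O.N/[N:2]=[CH:3]/N>>C[N:8]1[C@@H:7](O)[N:2](N)[C@@H:3]1N`. Partner A is `C/[N:8]=[CH:7]\O`, which bears C7 and N8, and partner B is `N/[CH:3]=[N:2]/N`, which bears N2 and C3. Take a moment to read the groups. In partner A, C7 carries a hydroxyl group and N8 carries a methyl group. In partner B, C3 carries an amino group and N2 carries another one. Each partner has one carbon-nitrogen double bond. The bonds C7-N2 and N8-C3 form, while C7-N8 and C3-N2 drop to single bonds. Going round the four-membered ring of the product, you meet N8, C7, N2 and C3.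

Now follow the forecaster's thinking. The forecaster thought a closure of two pi bonds in one synchronous motion would be electronically unfavourable. The forecaster reasoned that the amino nitrogen on N2 would make N2 a good nucleophile. It reasoned that C7 between N8 and the hydroxyl group would be the natural electrophilic site. It reasoned that polarity could make a lopsided path cheaper, and that two neutral molecules giving up their pi bonds would still pay a price. The forecaster guessed a figure for the barrier from that balance. It guessed a length for each forming bond, with C7-N2 the shorter and N8-C3 the longer. The forecaster concluded that the transition state would be central.

So let us turn to the calculation, one question at a time. What follows is electronic energy at M06-2X/def2-TZVP on geometries from B3LYP-D3(BJ)/def2-SVP in the gas phase wherever nothing else is named, with each barrier counted from the separated molecules. A good place to start is the frontier orbitals of the two partners. The gap from the HOMO of partner A to the LUMO of partner B at B3LYP-D3(BJ)/def2-SVP, 8.0 eV, is larger than the gap from the HOMO of partner B to the LUMO of partner A at B3LYP-D3(BJ)/def2-SVP, 5.8 eV. Along the path the bonds change in one stage.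

Now for the height of the climb. Begin with the cost of deforming the two molecules and the contact between them. The 14.8 kcal/mol of electronic energy to distort partner A, the 20.7 kcal/mol of electronic energy to distort partner B and the electronic interaction energy of 13.4 kcal/mol between them add up to the barrier of 48.9 kcal/mol in electronic energy above the separated molecules at B3LYP-D3(BJ)/def2-SVP in the gas phase. For the height itself, the calculation offers a 51.6 kcal/mol barrier in electronic energy above the separated molecules at M06-2X/def2-TZVP//B3LYP-D3(BJ)/def2-SVP in the gas phase. The blind forecast of 35.0 kcal/mol for the barrier in electronic energy above the separated molecules at M06-2X/def2-TZVP//B3LYP-D3(BJ)/def2-SVP in the gas phase came out 16.6 kcal/mol too low.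

Next comes the geometry, and it helps to have the finished ring in mind as a reference. The ring at the product end has a C7-N2 distance of 1.49 Å at the product end of the path and an N8-C3 distance of 1.48 Å. Now go back to the saddle point, one bond at a time. The optimised structure has a C7-N2 distance of 1.87 Å at the transition state. The forecast of 1.70 Å for C7-N2 came out 0.17 Å too short. Across the ring, the same structure has an N8-C3 distance of 2.10 Å. The forecast of 2.30 Å for N8-C3 came out 0.20 Å too long.

That leaves the look of the transition state, and for this we need a measure of how far each bond has come. The bond orders are of Wiberg's kind, in the IAO basis and the charges are IAO charges, at B3LYP-D3(BJ)/def2-SVP. The two bonds that close the ring show a C7-N2 bond order of 0.45 at the transition state and an N8-C3 bond order of 0.32. The two bonds drawn double on the left show a C7-N8 bond order of 1.27 and a C3-N2 bond order of 1.19. Measured against the ring, C7-N2 has covered 48% of the way to its product bond order, and N8-C3 has covered 34% of the way to its product bond order. The two forming bonds have made 41% of their change in bond order on average. The blind forecast that the transition state would be central holds: the saddle point is central.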